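I start with what the forecaster had in front of it. It had the structures, the bonds that change, the level and the medium. It had no number from the calculation: no energy, no distance, no bond order. I write the step down as it saw it: `[Br-:5].COc1ccc(C[S@@+:4](C)[CH3:9])cc1>>[Br:5][CH3:9].COc1ccc(C[S:4]C)cc1`.

As drawn, from left to right, this step is a bimolecular nucleophilic substitution at an onium salt by an anion.

Partner A is `[Br-:5]`, which bears Br5, and partner B is `COc1ccc(C[S+:4](C)[CH3:9])cc1`, which bears S4 and C9.

I read the drawing. The bromide is a lone anion with a formal negative charge. S4 carries a formal positive charge and three carbon groups. Two of them are methyl groups, and C9 is one of those. The third is a methylene that leads to a benzene ring, and that ring carries a methoxy group in the para position. On the right of the arrow both products are neutral. Br5 now sits on C9, and S4 keeps two carbon groups. Two bonds change: Br5-C9 forms and C9-S4 breaks. That is all the drawing gives me.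

Now the forecaster's thinking. The forecaster expected the bromide to attack C9 from the side opposite S4. The forecaster reasoned that the sulfur would be an excellent leaving group because its formal positive charge would be neutralised as C9-S4 broke. The forecaster judged that bromide would be a reasonably strong nucleophile in a polar aprotic continuum. It thought the dielectric would stabilise the anion as well. The forecaster argued that the transition state would be less solvated than the separated reactants. From this the forecaster inferred a figure for the barrier, counted from the separated molecules.

For the geometry it expected a methyl transfer between these two heteroatoms to be close to symmetric in bond orders. Each bond should stretch in a roughly synchronous way. The forecaster guessed a distance for each bond and pictured Br5-C9 as the longer of the two at the transition state. The forecaster concluded that the transition state would be central.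

I turn to the calculation. The path has a single stage. I take the breaking bond. The path opens with a C9-S4 distance of 1.81 Å at the reactant end of the path. The saddle point shows a C9-S4 distance of 2.44 Å at the transition state. The forecast of 2.30 Å for C9-S4 proved 0.14 Å too short, which counts as a hit.

Next, the forming bond. The path closes with a Br5-C9 distance of 1.97 Å at the product end of the path. At the saddle point I read a Br5-C9 distance of 2.45 Å at the transition state. The forecast of 2.55 Å for Br5-C9 proved 0.10 Å too long, which counts as a hit.

Both lengths are in place. Next comes the energy, and I need the convention before any figure. Energies are given in electronic energy at ωB97M-V/def2-TZVP//B3LYP-D3(BJ)/ma-def2-SVP (with p functions on hydrogen) in a conductor-like polarizable continuum model of acetonitrile and a barrier is counted from the separated molecules, unless something else is named; the geometries were optimised in that medium too. I take the whole step. The calculation has a reaction energy that comes to 8.8 kcal/mol between the separate, relaxed molecules of the two sides, in electronic energy at ωB97M-V/def2-TZVP//B3LYP-D3(BJ)/ma-def2-SVP (with p functions on hydrogen) in a conductor-like polarizable continuum model of acetonitrile.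

Then the height of the saddle point, in two passes. The first pass gives a barrier that comes to 20.5 kcal/mol above the separated molecules, in electronic energy at B3LYP-D3(BJ)/ma-def2-SVP (with p functions on hydrogen) in a conductor-like polarizable continuum model of acetonitrile. I break this figure open. The 0.0 kcal/mol of electronic energy to distort partner A, the 35.2 kcal/mol of electronic energy to distort partner B and the electronic interaction energy of -14.7 kcal/mol between them add up to the barrier of 20.5 kcal/mol in electronic energy above the separated molecules at B3LYP-D3(BJ)/ma-def2-SVP (with p functions on hydrogen) in a conductor-like polarizable continuum model of acetonitrile. The second pass is on the convention I set down: a barrier that comes to 24.8 kcal/mol above the separated molecules, in electronic energy at ωB97M-V/def2-TZVP//B3LYP-D3(BJ)/ma-def2-SVP (with p functions on hydrogen) in a conductor-like polarizable continuum model of acetonitrile. The blind forecast of 20.0 kcal/mol for the barrier in electronic energy above the separated molecules at ωB97M-V/def2-TZVP//B3LYP-D3(BJ)/ma-def2-SVP (with p functions on hydrogen) in a conductor-like polarizable continuum model of acetonitrile proved 4.8 kcal/mol too low.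

Now the electrons. How far apart do the frontier orbitals of the two partners lie? The gap from the HOMO of partner B to the LUMO of partner A at B3LYP-D3(BJ)/ma-def2-SVP (with p functions on hydrogen), 7.2 eV, is larger than the gap from the HOMO of partner A to the LUMO of partner B at B3LYP-D3(BJ)/ma-def2-SVP (with p functions on hydrogen), 5.2 eV. Charge and bond order come next, and I fix their meaning: by bond order is meant the Wiberg bond order in the IAO basis, by charge the IAO charge, at B3LYP-D3(BJ)/ma-def2-SVP (with p functions on hydrogen). Charge first. Partner A has given up 0.40 e of charge at the transition state, and partner B has taken up 0.40 e of charge at the transition state.

Then the bonds themselves. The saddle point carries a Br5-C9 bond order of 0.50 at the transition state and a C9-S4 bond order of 0.41. How far has each come? Br5-C9 has covered 50% of the way to its product bond order, and C9-S4 has covered 59% of the way to its product bond order. The two forming and breaking bonds have made 55% of their change in bond order on average, and the calculation adds a synchronicity of 0.92 at the transition state.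

One question remains: the look of the transition state. The blind forecast that the transition state would be central holds: this is a central transition state.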